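Which groups sit on the reacting atoms of `COc1cccc([C@@H:3]([CH:5]=[CH2:2])[O:6][C:1](C(F)(F)F)=[NH:4])c1>>COc1cccc(/[CH:3]=[CH:5]/[CH2:2][NH:4][C:1](C(F)(F)F)=[O:6])c1`? C3 carries the aryl ring with its methoxy group, a hydrogen and O6. O6 links C3 to C1, and C1 also bears the trifluoromethyl group and the double-bonded N4. C5 joins C3 to C2, a bare methylene end.

What happens to these atoms? The step drawn here, read from left to right, is a [3,3]-sigmatropic rearrangement of an allylic imidate to an amide (the Overman type). N4-C2 forms and O6-C3 breaks. C1-O6 and C3-C5 each rise to a double bond, while N4-C1 and C5-C2 each drop to a single bond. The reacting atoms form a ring of six atoms, with a chair shape at the saddle point.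

What should the structures lead one to anticipate? The forecaster reasoned that the aryl ring would stabilize partial positive character on C3. It reasoned that the trifluoromethyl group would make O6 a better leaving group. The barrier should then lie a bit below that of an unactivated aliphatic case. The forecaster judged the change from imidate to amide to be strongly favorable on its own. It expected a further gain from the alkene moving to an internal position conjugated with the aryl ring. The whole step should be clearly downhill.

How high is the barrier? Here, unless something else is named, an energy here is an electronic energy at ωB97M-V/def2-TZVP on geometries from B3LYP-D3(BJ)/def2-SVP in the gas phase and a barrier is counted from the reactant at its lowest located minimum. The calculation gives a 33.5 kcal/mol barrier at ωB97M-V/def2-TZVP//B3LYP-D3(BJ)/def2-SVP in the gas phase, in electronic energy, above the reactant at its lowest located minimum. The blind forecast of 25.5 kcal/mol for the barrier in electronic energy above the reactant at its lowest located minimum at ωB97M-V/def2-TZVP//B3LYP-D3(BJ)/def2-SVP in the gas phase proved 8.0 kcal/mol too low.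

How does the figure move from one kind of energy to the next? Zero-point energy is the vibrational energy that a molecule keeps even in its lowest state. Counting it brings a 32.1 kcal/mol barrier at ωB97M-V/def2-TZVP//B3LYP-D3(BJ)/def2-SVP in the gas phase, in electronic energy with zero-point energy, above the reactant at its lowest located minimum. Enthalpy carries a 31.8 kcal/mol barrier at ωB97M-V/def2-TZVP//B3LYP-D3(BJ)/def2-SVP in the gas phase, in enthalpy, above the reactant at its lowest located minimum. Free energy comes to a 32.8 kcal/mol barrier at ωB97M-V/def2-TZVP//B3LYP-D3(BJ)/def2-SVP in the gas phase, in free energy (harmonic, 1 atm), above the reactant at its lowest located minimum. Treating the low modes after Grimme yields a 32.6 kcal/mol barrier at ωB97M-V/def2-TZVP//B3LYP-D3(BJ)/def2-SVP in the gas phase, in free energy (low modes after Grimme, 1 atm), above the reactant at its lowest located minimum. The other standard state brings a 32.8 kcal/mol barrier at ωB97M-V/def2-TZVP//B3LYP-D3(BJ)/def2-SVP in the gas phase, in free energy (harmonic, 1 M), above the reactant at its lowest located minimum, and with those low modes a 32.6 kcal/mol barrier at ωB97M-V/def2-TZVP//B3LYP-D3(BJ)/def2-SVP in the gas phase, in free energy (low modes after Grimme, 1 M), above the reactant at its lowest located minimum.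

What does the choice of method do to the same structures? One set of structures, the saddle point and the minima on both sides as optimised at B3LYP-D3(BJ)/def2-SVP, gives a barrier in electronic energy above the reactant at its lowest located minimum in the gas phase of 27.7 kcal/mol at B3LYP-D3(BJ)/def2-SVP, 25.0 kcal/mol at B3LYP-D3(BJ)/def2-TZVP, 36.4 kcal/mol at M06-2X/6-31G(d), 35.2 kcal/mol at M06-2X/def2-TZVP and 33.5 kcal/mol at ωB97M-V/def2-TZVP. Taken one at a time, with B3LYP-D3(BJ)/def2-SVP as the reference, B3LYP-D3(BJ)/def2-TZVP//B3LYP-D3(BJ)/def2-SVP gives a barrier, counted from the reactant at its lowest located minimum, that is 2.7 kcal/mol lower, in electronic energy in the gas phase. Next, with B3LYP-D3(BJ)/def2-SVP as the reference, M06-2X/6-31G(d)//B3LYP-D3(BJ)/def2-SVP gives a barrier, counted from the reactant at its lowest located minimum, that is 8.7 kcal/mol higher, in electronic energy in the gas phase. Then, with B3LYP-D3(BJ)/def2-SVP as the reference, M06-2X/def2-TZVP//B3LYP-D3(BJ)/def2-SVP gives a barrier, counted from the reactant at its lowest located minimum, that is 7.5 kcal/mol higher, in electronic energy in the gas phase.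

What do the continuum media do? At B3LYP-D3(BJ)/def2-SVP, in electronic energy, a conductor-like polarizable continuum model of acetonitrile in place of the gas phase lowers the barrier, counted from the reactant at its lowest located minimum, by 4.5 kcal/mol, and at B3LYP-D3(BJ)/def2-SVP, in electronic energy, the SMD (solvation model based on density) continuum model of acetonitrile in place of the gas phase lowers the barrier, counted from the reactant at its lowest located minimum, by 4.7 kcal/mol. For the second solvent, at B3LYP-D3(BJ)/def2-SVP, in electronic energy, a conductor-like polarizable continuum model of toluene in place of the gas phase lowers the barrier, counted from the reactant at its lowest located minimum, by 2.4 kcal/mol, and at B3LYP-D3(BJ)/def2-SVP, in electronic energy, the SMD (solvation model based on density) continuum model of toluene in place of the gas phase lowers the barrier, counted from the reactant at its lowest located minimum, by 2.3 kcal/mol.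

Where does the step lead? The path ends with a -26.1 kcal/mol reaction energy at ωB97M-V/def2-TZVP//B3LYP-D3(BJ)/def2-SVP in the gas phase, in electronic energy, between the minima at the two ends of the path. The calculation also records a -29.9 kcal/mol reaction energy at B3LYP-D3(BJ)/def2-SVP in the gas phase, in electronic energy, between the minima at the two ends of the path. The step further shows a -17.7 kcal/mol reaction energy at ωB97M-V/def2-TZVP//B3LYP-D3(BJ)/def2-SVP in the gas phase, in electronic energy, between the reactant and the product, each at its lowest located minimum. The blind forecast of -20.0 kcal/mol for the reaction energy in electronic energy between the reactant and the product, each at its lowest located minimum at ωB97M-V/def2-TZVP//B3LYP-D3(BJ)/def2-SVP in the gas phase proved 2.3 kcal/mol too low.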